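`C=C[C:8]#[N+:3][O-:7].c1coc([CH:6]=[S:4])n1`

Five atoms make up the ring in which the bonds change: C8, N3 and O7 from one molecule, S4 and C6 from the other. The vinyl member is drawn as `C=C[C:8]#[N+:3][O-:7].c1coc([CH:6]=[S:4])n1>>C=C[C:8]1=[N:3][O:7][C@H:6](c2ncco2)[S:4]1`, and the cyclopropyl member as `C1CC1[C:8]#[N+:3][O-:7].c1coc([CH:6]=[S:4])n1>>c1coc([C@@H:6]2[O:7][N:3]=[C:8](C3CC3)[S:4]2)n1`. In both drawings the ring needs two new bonds, C8-S4 and O7-C6, and S4-C6 drops to a single bond while C8-N3 drops to a double bond.

What exactly has been changed? The partner `S=Cc1ncco1` is common to both reactions. The one difference is the group on C8: vinyl in `C=CC#[N+][O-]`, cyclopropyl in `[O-][N+]#CC1CC1`. That group stands directly on an atom that gains a bond, and it stays outside the ring.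

A careful reader wants several things settled here. Does the swap alter the barrier at all, and in which direction? Does it touch only the bond at C8, or does it reach the other end of the ring? Does it alter where the step ends?

Energies need their terms stated, and these are the terms: the level is ωB97M-V/def2-TZVP//B3LYP-D3(BJ)/def2-SVP in the gas phase, the energies are given in electronic energy and a barrier is counted from the separated molecules, unless something else is named. For the swap of the group on C8, from the cyclopropyl member to the vinyl member the barrier in electronic energy above the separated molecules at ωB97M-V/def2-TZVP//B3LYP-D3(BJ)/def2-SVP in the gas phase goes up by 1.6 kcal/mol, from 1.2 kcal/mol to 2.8 kcal/mol.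

One number for each member tells us about height alone. The structures at the two saddle points have to be examined next, and that examination needs a yardstick: by bond order is meant the Wiberg bond order in the IAO basis, by charge the IAO charge, at B3LYP-D3(BJ)/def2-SVP. Where on the path does each saddle point lie? In the calculation, the transition state is early in both members.

The bond to ask about next is C8-S4, which forms at the carbon carrying the changed group. Has it come as far with vinyl as with cyclopropyl, and does C8 carry the same charge in both? Then comes O7-C6, at the other end of the ring. Does the swap reach that bond, or the charges on O7, S4 and C6? One comparison covers all of these questions: the two members are about the same in the share of its change in bond order that C8-S4 has made, the share of its change in bond order that O7-C6 has made, the charge on C8, the charge on O7, the charge on S4 and the charge on C6, all at the transition state.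

Where does the step end, once the ring is closed? For the two products, the reaction energy in electronic energy between the separate, relaxed molecules of the two sides at ωB97M-V/def2-TZVP//B3LYP-D3(BJ)/def2-SVP in the gas phase for the cyclopropyl member, -44.5 kcal/mol, and that for the vinyl member, -44.4 kcal/mol, are about the same.

One check remains, and it concerns the pair of barriers at the level of the geometry: the barrier in electronic energy above the separated molecules at B3LYP-D3(BJ)/def2-SVP in the gas phase for the vinyl member, -1.2 kcal/mol, is higher than that for the cyclopropyl member, -2.9 kcal/mol.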